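In `CCC[C:1]#[N+:3][S-:8].COC(=O)O[CH:2]=[CH2:6]>>CCC[C:1]1=[N:3][S:8][CH2:6][C@H:2]1OC(=O)OC` two new bonds have to be made, C1-C2 and S8-C6. Nothing is broken outright, yet two drawn bonds change their order: C1-N3, a triple bond on the left, is a double bond on the right, and C2-C6 drops to a single bond.

Where do these atoms stand in the drawn molecules? In the left-hand molecule, C1 carries the propyl chain and is joined to N3, which bears the positive formal charge and is joined to S8, which bears the negative one. In the other molecule, C2 carries the oxygen of the methyl carbonate group, and C6 is the methylene end of the double bond. C1 and S8 are the two ends of a three-atom unit, and C2 and C6 are the two ends of a double bond, so the new bonds close a five-membered ring of C1, N3, S8, C6 and C2. The product carries no formal charges, and C2 is drawn as a stereocentre. As drawn, from left to right, this step is a 1,3-dipolar cycloaddition of a nitrile sulfide to an alkene.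

How high is the saddle point between these structures, and how far does that number differ from level to level? The saddle point and the minima on both sides were optimised at B3LYP-D3(BJ)/def2-SVP. Every other level here is a single-point energy on those same structures.

The height comes in two parts, and the geometry's own level is the place to start. Energies are given in electronic energy at B3LYP-D3(BJ)/def2-SVP in the gas phase, unless something else is named, and a barrier is counted from the separated molecules. For the saddle point of this step, the calculation finds a 5.5 kcal/mol barrier in electronic energy above the separated molecules at B3LYP-D3(BJ)/def2-SVP in the gas phase.

What do the other levels give on these structures? Taking them one functional after another, the opening single point yields a 14.3 kcal/mol barrier in electronic energy above the separated molecules at B3LYP/6-31G(d)//B3LYP-D3(BJ)/def2-SVP in the gas phase. Next comes a 12.3 kcal/mol barrier in electronic energy above the separated molecules at M06-2X/def2-TZVP//B3LYP-D3(BJ)/def2-SVP in the gas phase. The series closes with a 10.7 kcal/mol barrier in electronic energy above the separated molecules at ωB97M-V/def2-TZVP//B3LYP-D3(BJ)/def2-SVP in the gas phase.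

How much energy separates the two sides of the drawn reaction? The geometry's own level gives a reaction energy in electronic energy between the separate, relaxed molecules of the two sides at B3LYP-D3(BJ)/def2-SVP in the gas phase that comes to -42.5 kcal/mol. For the same two sides there is then a reaction energy in electronic energy between the separate, relaxed molecules of the two sides at B3LYP/6-31G(d)//B3LYP-D3(BJ)/def2-SVP in the gas phase that comes to -34.8 kcal/mol. The next value is a reaction energy in electronic energy between the separate, relaxed molecules of the two sides at M06-2X/def2-TZVP//B3LYP-D3(BJ)/def2-SVP in the gas phase that comes to -42.6 kcal/mol. The series ends with a reaction energy in electronic energy between the separate, relaxed molecules of the two sides at ωB97M-V/def2-TZVP//B3LYP-D3(BJ)/def2-SVP in the gas phase that comes to -49.0 kcal/mol.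

How large is each difference in the barrier, measured from the geometry's own level? Taking the levels in the same order, in electronic energy in the gas phase, the change from B3LYP-D3(BJ)/def2-SVP to B3LYP/6-31G(d)//B3LYP-D3(BJ)/def2-SVP raises the barrier, counted from the separated molecules, by 8.8 kcal/mol. For the second of the three, in electronic energy in the gas phase, the change from B3LYP-D3(BJ)/def2-SVP to M06-2X/def2-TZVP//B3LYP-D3(BJ)/def2-SVP raises the barrier, counted from the separated molecules, by 6.7 kcal/mol. For the third, in electronic energy in the gas phase, the change from B3LYP-D3(BJ)/def2-SVP to ωB97M-V/def2-TZVP//B3LYP-D3(BJ)/def2-SVP raises the barrier, counted from the separated molecules, by 5.2 kcal/mol.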